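How high is the barrier in `CC(C)(C)[C:3]#[N+:4][CH2-:2].CC[C:7]#[CH:8]>>CC[C:7]1=[CH:8][CH2:2][N:4]=[C:3]1C(C)(C)C`, and what does its transition state look like?

At first sight the forecaster judged that the charged three-atom unit in the first structure should be a very reactive dipole with a high-lying occupied orbital. Let us walk through that thought slowly, with the drawing beside us.

As drawn, from left to right, this step is a 1,3-dipolar cycloaddition of a nitrile ylide to an alkyne.

Partner A is `[CH2-:2][N+:4]#[C:3]C(C)(C)C`, which bears C2, C3 and N4, and partner B is `[CH:8]#[C:7]CC`, which bears C7 and C8.

Read the drawing atom by atom. C2 is the methylene end with the negative charge, N4 carries the positive charge, and C3 bears the tert-butyl group. C7 bears the ethyl group, and C8 is the alkyne end with its one hydrogen. C3-C7 forms and C2-C8 forms in the same step. The product is a ring of five atoms. So far the drawing tells us which atoms must meet, and nothing yet on what the meeting costs.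

From there the forecaster reasoned that the main flow of electrons should run from the occupied orbital of partner A into the empty orbital of partner B. The largest coefficient of that occupied orbital was thought to sit on C2, probably mistakenly, since in a simple nitrile ylide it usually sits on the nitrile carbon, here C3. The forecaster argued that C8 should be the more accessible end of the alkyne, so C2-C8 should be the shorter forming bond at the transition state. C3-C7 would join the carbon with the tert-butyl group to the carbon with the ethyl group, and that bond should form from farther away. Counted from the weakly bound complex, the barrier should come mainly from bending the linear dipole. The forecaster concluded that an exothermic ring closure and a reactive dipole should give an early transition state, with long forming bonds and an alkyne only slightly distorted.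

Now to the calculation, one item at a time, and the forming bonds come up for inspection here. The optimised structure has C3-C7 at 2.50 Å at the transition state. The forecast of 2.65 Å for C3-C7 was 0.15 Å too long, which counts as a hit. Its companion appears as C2-C8 at 2.44 Å. The forecast of 2.25 Å for C2-C8 was 0.19 Å too short. C3-C7 at the transition state, 2.50 Å, is longer than C2-C8, 2.44 Å. The finished ring has C3-C7 at 1.50 Å at the product end of the path and C2-C8 at 1.50 Å.

Lengths are one measure, and the electrons are another. For those, the bond orders are of Wiberg's kind, in the IAO basis and the charges are IAO charges, at B3LYP-D3(BJ)/def2-SVP. The computed structure carries a bond order of 0.20 for C3-C7 at the transition state and a bond order of 0.22 for C2-C8. Inside the partners sit a bond order of 2.64 for C7-C8 and a bond order of 1.46 for C2-N4. C3-C7 has covered 19% of the way to its product bond order, and C2-C8 has covered 21% of the way to its product bond order. C2-C8 and C3-C7 are about equally far along at the transition state. On average the two forming bonds stand at 20% of their change in bond order at the transition state. The blind forecast that the transition state would be early holds: this is an early transition state. The path runs in one stage.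

Does charge pass between the partners on the way up? Partner A has given up 0.10 e of charge at the transition state, and partner B has taken up 0.10 e of charge at the transition state. Atom by atom, the calculation pairs a charge of -0.30 e on C2 at the reactant end of the path with a charge of -0.24 e on C2 at the transition state. C3 shows a charge of -0.08 e on C3 at the reactant end of the path beside a charge of 0.01 e on C3 at the transition state. On the alkyne, C7 shows a charge of -0.01 e on C7 at the reactant end of the path beside a charge of -0.05 e on C7 at the transition state, and C8 shows a charge of -0.26 e on C8 at the reactant end of the path beside a charge of -0.27 e on C8 at the transition state.

That brings us to the energy, which is what you asked about. Energies are given in free energy (low modes after Grimme, 1 atm) at ωB97M-V/def2-TZVP//B3LYP-D3(BJ)/def2-SVP in the gas phase and a barrier is counted from the complex of the two partners, unless something else is named. What does it cost to bend each partner into place? The electronic distortion energy of partner B at B3LYP-D3(BJ)/def2-SVP in the gas phase, 7.2 kcal/mol, is smaller than that of partner A, 9.8 kcal/mol. Against these two costs stands an electronic interaction energy of -11.0 kcal/mol between the two distorted partners at the transition state at B3LYP-D3(BJ)/def2-SVP in the gas phase. The 9.8 kcal/mol of electronic energy to distort partner A, the 7.2 kcal/mol of electronic energy to distort partner B and the electronic interaction energy of -11.0 kcal/mol between them add up to the barrier of 6.0 kcal/mol in electronic energy above the separated molecules at B3LYP-D3(BJ)/def2-SVP in the gas phase.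

Over the whole step the path has a reaction energy that comes to -80.7 kcal/mol in free energy (low modes after Grimme, 1 atm) between the minima at the two ends of the path at ωB97M-V/def2-TZVP//B3LYP-D3(BJ)/def2-SVP in the gas phase. Finally, the height of the step itself: the calculation arrives at a barrier that comes to 14.8 kcal/mol in free energy (low modes after Grimme, 1 atm) above the complex of the two partners at ωB97M-V/def2-TZVP//B3LYP-D3(BJ)/def2-SVP in the gas phase. The blind forecast of 12.0 kcal/mol for the barrier in free energy (low modes after Grimme, 1 atm) above the complex of the two partners at ωB97M-V/def2-TZVP//B3LYP-D3(BJ)/def2-SVP in the gas phase was 2.8 kcal/mol too low.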